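`C[n:2]1[n:7][n:6][c:5](-c2ccc(C3OCCO3)cc2)[n:4]1`

Look for C5-N6, N2-N7, C5-N4 and N7-N6 in this reaction, the four bonds that change: `C[n:2]1[n:7][n:6][c:5](-c2ccc(C3OCCO3)cc2)[n:4]1>>C[N-:2][N+:4]#[C:5]c1ccc(C2OCCO2)cc1.[N:7]#[N:6]`. As drawn, from left to right, this step is a loss of dinitrogen from a 2,5-disubstituted tetrazole to a nitrile imine.

What do you have on the left? The reactant is built around a five-membered ring of four nitrogen atoms and one carbon atom. Go round it by label: N2, N7, N6, C5, N4, and back to N2. A methyl group stands on N2, while N4, N6 and N7 bear no substituent. C5 carries a benzene ring. At the para position of that benzene ring stands a second five-membered ring, this one of three carbon atoms and two oxygen atoms, attached through the carbon between the two oxygens. Neither the methyl group nor the two outer rings carries a label, and none of their bonds stands among the four that change.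

Which bonds are broken? C5-N6 breaks, and N2-N7 breaks. Those two breaks separate the pair N7 and N6 from the other three ring atoms, and the ring is gone. And what is made? Compare the two sides and you find no pair of atoms joined on the right that was apart on the left. What is new lies in the bonds between atoms that were neighbours already. N7-N6 is drawn as the triple bond of dinitrogen, and C5-N4 is drawn as a triple bond as well. The other product is an open chain in which N2 bears the methyl group and a formal negative charge, and N4, its neighbour, bears a formal positive charge. How do the charges balance? Each of the two products is neutral overall, as the reactant is.

B3LYP-D3(BJ)/def2-SVP for energies, geometries and harmonic frequencies alike, an ideal gas at 298.15 K and 1 atm; in this class one molecule passes through the saddle point, and barriers count from the reactant at its lowest located minimum. A Gibbs free energy of activation adds to the electronic barrier the changes in zero-point energy, thermal enthalpy and, times minus the temperature, entropy. This reaction's barrier: 44.0 kcal/mol in electronic energy, 39.2 kcal/mol in free energy; the correction is -4.8 kcal/mol. The entropy term alone comes to -1.7 kcal/mol: a single molecule keeps its translation and nearly all its rotation on the way to the saddle point. 197 reactions of the class are counted: their median correction is -4.7 kcal/mol, and four of five run from -5.0 kcal/mol to -4.1 kcal/mol; here it lies inside that range. For a further reaction of the class: its electronic barrier less 4.7 kcal/mol, margin 0.6 kcal/mol: enough in at least four of five counted reactions. 44.0 kcal/mol less 4.7 kcal/mol leaves 39.3 kcal/mol; computed: 39.2 kcal/mol; the gap, 0.1 kcal/mol, lies inside the margin.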